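Student: How high is the barrier when the ethyl group of `CCCC(N)=C=N` shifts to the cumulated carbon, and how well can one estimate the saddle point from the drawings alone?

Tutor: Let us begin with what the forecaster had in hand. It had the two drawn structures, the list of changing bonds, the level of theory and the medium. It had no energy, no length and no bond order from the calculation.

The labelled reaction is `C[CH2:4][CH2:8][C:1](N)=[C:9]=N>>[H]/N=[C:9](\[C:1](N)=[CH2:8])[CH2:4]C`. In the reactant C4, the methylene carbon of the ethyl group, is bonded to C8, C8 is bonded to C1, and C1 bears the amino group and a double bond to C9. In the product `[H]/N=[C:9](/[CH2:4]C)[C:1](=[CH2:8])N` the bond C4-C9 forms and the bond C8-C4 breaks. C8-C1 rises to a double bond, and C1-C9 drops to a single bond. The four reacting atoms C4, C8, C1 and C9 make up a ring of four atoms at the transition state.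

Now the reasoning from the structures. The forecaster reasoned that a saturated carbon shifting over a three-carbon unit would have to be partly bonded to both termini at once. It reasoned that the migrating carbon could not keep good overlap with both termini. The forecaster pictured a bridged arrangement, and it expected both partial bonds to be long and weak. The forecaster thought that the amino group would help somewhat and that the product would gain conjugation. Even so, the forecaster argued that breaking a strong carbon-carbon single bond without compensating overlap should leave the barrier high. With neither bond well formed, it expected the two distances to be close to each other, and it guessed C8-C4 to be a little shorter than C4-C9. The transition state was expected to be central.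

Next comes the calculated geometry. The saddle point shows 2.33 Å for C4-C9 and 2.33 Å for C8-C4 at the transition state. For what follows, the charges are IAO charges and the bond orders are of Wiberg's kind, in the IAO basis, at B3LYP-D3(BJ)/def2-SVP on the data set's geometries. On how far each changing bond has come: C4-C9 has made 39% of its change in bond order at the transition state, and C8-C4 has made 58% of its change in bond order. The other two bonds of the ring show a C8-C1 bond order of 1.35 and a C1-C9 bond order of 1.33. The calculation also gives a synchronicity of 0.81 at the transition state.

Now your question of height. For the energies, the level is B3LYP-D3/TZVP in the gas phase and the energies are given in electronic energy, unless something else is named; a barrier is counted from the reactant as the data set optimised it on its own. The energies are the RGD1 data set's own, at B3LYP-D3/TZVP; the set assigned the saddle point to this reaction with a trained classifier and reports no path followed from it at a DFT level; bond orders and charges are ours, at B3LYP-D3(BJ)/def2-SVP on the data set's geometries. The calculation gives a 75.6 kcal/mol barrier in electronic energy at B3LYP-D3/TZVP in the gas phase (above the reactant as the data set optimised it on its own). Between the two sides it gives a reaction energy of -18.4 kcal/mol in electronic energy at B3LYP-D3/TZVP in the gas phase (between the molecules of the two sides, each as the data set optimised it on its own). For the way back it gives a reverse barrier of 94.1 kcal/mol in electronic energy at B3LYP-D3/TZVP in the gas phase (above the product as the data set optimised it on its own).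

That leaves the comparison, item by item. On the position of the saddle point: the blind forecast that the transition state would be central holds: the saddle point is central. On the forming bond: the blind forecast of 2.15 Å for C4-C9 at the transition state is 0.18 Å shorter than the calculated value. On the breaking bond: the forecast of 2.05 Å for C8-C4 is 0.28 Å shorter than the calculated value. On the barrier: the blind forecast of 48.0 kcal/mol for the barrier in electronic energy at B3LYP-D3/TZVP in the gas phase (above the reactant as the data set optimised it on its own) lies 27.6 kcal/mol under the calculated value.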